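On the left of `CC(=O)c1ccc([C:6]2=[C:9](C#N)[C@H:3]3O[C@@H:7]2[CH:4]=[CH:5]3)cc1>>CC(=O)c1ccc([C:6]#[C:9]C#N)cc1.o1[cH:3][cH:5][cH:4][cH:7]1`, C6 carries an aryl ring with an acetyl group para to it, and C9 carries a cyano group. As drawn, from left to right, this step is a retro-Diels-Alder loss of an alkyne from a 7-oxanorbornadiene to a furan. The reactant is a six-membered carbon ring bridged by a single oxygen atom. The two carbons that hold this oxygen are C3 and C7, the bridgeheads, and each of them bears one hydrogen. C3 is bonded to C9 and to C5, and C7 is bonded to C6 and to C4. The reactant has two carbon-carbon double bonds, C6-C9 and C5-C4. C5 and C4 each bear one hydrogen. C6 and C9 bear none: beyond its double bond, C6 has the aryl ring and the bond to C7, and C9 has the cyano group and the bond to C3. From left to right, one molecule gives two. Two bonds break, C3-C9 and C7-C6, and these are the two bonds that tie the bridgeheads to the substituted alkene carbons. The oxygen keeps its bonds to C3 and C7. The cyano group, the acetyl group and the aryl ring appear unchanged on the right. C3-C5 rises to a double bond, as does C4-C7, and C5-C4 drops to a single bond. The oxygen with C3, C5, C4 and C7 makes up the furan, and each of those four carbons keeps its one hydrogen. C6-C9, a double bond on the left, is a triple bond in the alkyne, with the aryl ring on C6 and the cyano group on C9. In this class one molecule passes through the saddle point; level, geometries and harmonic frequencies: B3LYP-D3(BJ)/def2-SVP, gas phase; both barriers count from the reactant at its lowest located minimum. The energy that vibrations keep at absolute zero, the zero-point energy, differs between starting point and saddle point: that difference is added. This reaction's barrier: 32.8 kcal/mol in electronic energy, 30.5 kcal/mol with zero-point energy; the correction is -2.3 kcal/mol. Four in five of 196 counted reactions of the class show a correction from -3.4 kcal/mol to -2.3 kcal/mol, median -2.9 kcal/mol. Among these reactions a correction of -2.9 kcal/mol brought the electronic barrier to the one with zero-point energy, within a margin of 0.6 kcal/mol, in at least four cases in five. Here: 29.9 kcal/mol with the median correction, 30.5 kcal/mol by the calculation: 0.6 kcal/mol apart, inside the margin.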